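`CC(C)C/[C:9](C)=[S+:3]/[O-:8].FC(F)(F)[C:6]#[CH:2]`

Let us mark on the board the ring of five atoms at the saddle point: C9, S3, O8, C6 and C2. The step as drawn is `CC(C)C/[C:9](C)=[S+:3]/[O-:8].FC(F)(F)[C:6]#[CH:2]>>CC(C)C[C@:9]1(C)[S:3][O:8][C:6](C(F)(F)F)=[CH:2]1`. The step drawn here, read from left to right, is a 1,3-dipolar cycloaddition of a sulfine (a thiocarbonyl oxide) to an alkyne.

Let us read the left side. C9 carries a methyl group and an isobutyl group, and it is doubly bonded to S3. S3 carries a formal positive charge, and O8, bonded to S3, carries a formal negative charge. In the other molecule, C6 bears the trifluoromethyl group and C2 bears a hydrogen. Two bonds form, C9-C2 and O8-C6. C9-S3 drops to a single bond, and C2-C6 goes from a triple bond to a double bond.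

We have the saddle point and the minima on both sides as optimised at B3LYP-D3(BJ)/def2-SVP in the gas phase. Every other level is a single point on those geometries. How high is the barrier at each level? What reaction energy does each level give? And how far does each barrier stand from the one at the level of the geometry?

For the numbers, energies are given in electronic energy at B3LYP-D3(BJ)/def2-SVP in the gas phase, unless something else is named, and a barrier is counted from the separated molecules. We start the row with a barrier in electronic energy above the separated molecules at B3LYP-D3(BJ)/def2-SVP in the gas phase that comes to 12.3 kcal/mol. Beside it we write a barrier in electronic energy above the separated molecules at B3LYP/def2-SVP//B3LYP-D3(BJ)/def2-SVP in the gas phase that comes to 20.3 kcal/mol. A change of basis set brings a barrier in electronic energy above the separated molecules at B3LYP-D3(BJ)/def2-TZVP//B3LYP-D3(BJ)/def2-SVP in the gas phase that comes to 20.6 kcal/mol. A second functional gives a barrier in electronic energy above the separated molecules at PBE0-D3(BJ)/def2-TZVP//B3LYP-D3(BJ)/def2-SVP in the gas phase that comes to 19.3 kcal/mol. A third gives a barrier in electronic energy above the separated molecules at ωB97M-V/def2-TZVP//B3LYP-D3(BJ)/def2-SVP in the gas phase that comes to 21.8 kcal/mol.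

Now the reaction energies. We start this row with a reaction energy in electronic energy between the separate, relaxed molecules of the two sides at B3LYP-D3(BJ)/def2-SVP in the gas phase that comes to -62.6 kcal/mol. Next to it stands a reaction energy in electronic energy between the separate, relaxed molecules of the two sides at B3LYP/def2-SVP//B3LYP-D3(BJ)/def2-SVP in the gas phase that comes to -55.2 kcal/mol. Then comes a reaction energy in electronic energy between the separate, relaxed molecules of the two sides at B3LYP-D3(BJ)/def2-TZVP//B3LYP-D3(BJ)/def2-SVP in the gas phase that comes to -44.0 kcal/mol. We add a reaction energy in electronic energy between the separate, relaxed molecules of the two sides at PBE0-D3(BJ)/def2-TZVP//B3LYP-D3(BJ)/def2-SVP in the gas phase that comes to -52.6 kcal/mol. The row closes with a reaction energy in electronic energy between the separate, relaxed molecules of the two sides at ωB97M-V/def2-TZVP//B3LYP-D3(BJ)/def2-SVP in the gas phase that comes to -51.5 kcal/mol.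

Now we set each barrier against the one at the level of the geometry, taking the levels in the same order. To begin, in electronic energy in the gas phase, the change from B3LYP-D3(BJ)/def2-SVP to B3LYP/def2-SVP//B3LYP-D3(BJ)/def2-SVP raises the barrier, counted from the separated molecules, by 8.0 kcal/mol. With the change of basis set, in electronic energy in the gas phase, the change from B3LYP-D3(BJ)/def2-SVP to B3LYP-D3(BJ)/def2-TZVP//B3LYP-D3(BJ)/def2-SVP raises the barrier, counted from the separated molecules, by 8.3 kcal/mol. For the second functional, in electronic energy in the gas phase, the change from B3LYP-D3(BJ)/def2-SVP to PBE0-D3(BJ)/def2-TZVP//B3LYP-D3(BJ)/def2-SVP raises the barrier, counted from the separated molecules, by 7.0 kcal/mol. And for the third, in electronic energy in the gas phase, the change from B3LYP-D3(BJ)/def2-SVP to ωB97M-V/def2-TZVP//B3LYP-D3(BJ)/def2-SVP raises the barrier, counted from the separated molecules, by 9.5 kcal/mol.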